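The bonds to be made and broken, read off `COC(=O)[C:7]1=[C:2](c2ccc(C#N)cc2)[CH2:5][C:1](=[O:3])[CH2:6]1>>COC(=O)[C:7]([C:2](c1ccc(C#N)cc1)=[CH2:5])=[CH2:6].[C-:1]#[O+:3]`, are these: C5-C1 and C6-C1 break, and no bond forms between atoms that were apart in the starting material. That starting material is a cyclic ketone with five ring atoms and one carbon-carbon double bond in the ring. The carbonyl carbon C1 carries O3 and stands between two methylene carbons, C5 and C6, each with two hydrogens. C5 is joined to C2, C6 is joined to C7, and the ring double bond links C2 to C7. C2 bears a benzene ring with a cyano group at the para position. C7 bears a methyl ester, joined through its carbonyl carbon. Each breaking bond has one of these substituted carbons right next to its methylene carbon: C2 on the side of C5, C7 on the side of C6. When C5-C1 and C6-C1 break, the ring opens and C1 leaves with O3 as carbon monoxide, a small molecule of two atoms, drawn with a triple bond between them. In the four-carbon chain that stays behind, C5-C2 rises to a double bond, C7-C6 rises to a double bond, and C2-C7 drops to a single bond. This new diene ends in C5 and C6, each now a methylene end.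

The numbers of 32 reactions of our own computing, each, as drawn, a cheletropic loss of carbon monoxide from a cyclic ketone to a diene, stand together on a card (a summary in numbers, counted over reactions of one class) of this reaction's class; they all start from a 3-cyclopentenone with a chloro, methoxycarbonyl, methyl, phenyl or trifluoromethyl group on one double-bond carbon and an aryl or hetaryl group on the other. From member to member of the card the group on the other double-bond carbon changes. At ωB97M-V/def2-TZVP//B3LYP-D3(BJ)/def2-SVP in the gas phase, all energies are electronic; a barrier counts from the minimum at the reactant end of the path. The card's median barrier is 57.3 kcal/mol, and eight of ten of its barriers lie between 55.0 kcal/mol and 58.1 kcal/mol. With each member left out in turn, the median of the others misses its barrier by 0.9 kcal/mol on the mean and comes within two kcal/mol for 81% of them. For this reaction, left out of the count, the card says 57.3 kcal/mol. The calculation on this reaction itself puts the barrier at 55.8 kcal/mol. Against the card's middle eight tenths this barrier lies inside the span. The estimate stands 1.5 kcal/mol too high, which is larger than the 0.9 kcal/mol that the card errs by on the mean. Of the two breaking bonds the card counts, in each reaction, the shorter and the longer; at the saddle point, the shorter breaking bond (C6-C1 here) measures 2.07 Å to 2.12 Å in eight of ten of the card's reactions, 2.08 Å by the card's estimate and 2.09 Å in the calculation; the longer breaking bond (C5-C1 here) measures 2.13 Å to 2.19 Å in eight of ten of the card's reactions, 2.16 Å by the card's estimate and 2.18 Å in the calculation.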